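Question: for the reaction `O=c1o[cH:2][cH:9][c:3](C(F)(F)F)[cH:7]1.CS[C:4]#[CH:8]>>CS[C:4]1=[CH:8][C@H:2]2OC(=O)[C@@H:7]1[C:3](C(F)(F)F)=[CH:9]2`, which bonds form, how high is the barrier, and where on the path does the transition state lie?

In the pyrone, C2 is bonded to the ring oxygen and C7 sits next to the ring carbonyl carbon. C3, the neighbour of C7, carries the trifluoromethyl group, and C9 lies between C3 and C2. On the alkyne, C4 carries the methylthio group and C8 carries one hydrogen. Two bonds form, C7-C4 and C2-C8, and they join both alkyne carbons to the pyrone. The ring oxygen and the carbonyl carbon remain as a bridge between C2 and C7 in the drawn product.

The step drawn here, read from left to right, is a Diels-Alder reaction of a 2-pyrone with an alkyne.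

From the structures one would expect the ring oxygen, the carbonyl group and the trifluoromethyl group to drain the pyrone of electrons and C2 to be its most electrophilic carbon. The forecaster reasoned that sulfur lone-pair donation would make C8 the nucleophilic end of the alkyne. The C2-C8 bond should therefore run ahead of C7-C4, a pairing expected to be less matched in polarity. The forecaster concluded that the path would run in one stage, because the alkyne could not stabilise an open intermediate well. The forecaster reasoned that the polar match should lower the barrier and that the loss of the pyrone's ring conjugation should still cost energy. The transition state should be central on the path.

In what comes next, energies are given in electronic energy at B3LYP-D3(BJ)/def2-SVP in the gas phase, unless something else is named, and a barrier is counted from the complex of the two partners. For the bonds, the bond orders are of Wiberg's kind, in the IAO basis.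

The pairs of atoms to watch are C7 with C4 and C2 with C8. 1% into the stretch of the path in which the bonds change, the electronic energy at B3LYP-D3(BJ)/def2-SVP in the gas phase stands at 14.4 kcal/mol above the complex of the two partners; C7-C4 is 2.79 Å long (bond order 0.04), C2-C8 is 2.55 Å long (0.07).

Where does the transition state lie? The transition state comes at 36% of the stretch of the path in which the bonds change. The blind forecast that the transition state would be central does not hold: judged by how far the bond changes have come at the transition state, 32% on average (under 40% early, over 60% late), the transition state is early; the per cent of the stretch says where it lies on the way, which is another measure.

How high is the barrier? The calculation gives a barrier in electronic energy above the complex of the two partners at ωB97M-V/def2-TZVP//B3LYP-D3(BJ)/def2-SVP in the gas phase that comes to 26.6 kcal/mol. The path itself has a barrier in electronic energy above the complex of the two partners at B3LYP-D3(BJ)/def2-SVP in the gas phase that comes to 23.8 kcal/mol. On the height of this barrier, the blind forecast of 23.0 kcal/mol for the barrier in electronic energy above the complex of the two partners at B3LYP-D3(BJ)/def2-SVP in the gas phase was 0.8 kcal/mol too low, which counts as a hit.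

As for the sequence of the two new bonds, the blind forecast that C2-C8 would change before C7-C4 along the path has the numbers leaning in its favour: they put C2-C8 ahead, though not by enough on every measure for a firm call. The forecast that the path would run in one stage holds: the path runs in one stage.

Beyond the transition state the same pairs come up again, C7 with C4 and C2 with C8. 52% into the stretch of the path in which the bonds change, the electronic energy at B3LYP-D3(BJ)/def2-SVP in the gas phase stands at 18.6 kcal/mol above the complex of the two partners; C7-C4 is 2.32 Å long (bond order 0.42), C2-C8 is 1.86 Å long (0.67). The point at 52% of that stretch is not the path's end: its energy stands 53.1 kcal/mol above the minimum at the product end of the path. The step as a whole carries a reaction energy in electronic energy between the minima at the two ends of the path at B3LYP-D3(BJ)/def2-SVP in the gas phase that comes to -34.5 kcal/mol.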